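`[CH2:3]=[N+:8]=[N-:1].C/[CH:6]=[CH:4]/C>>C[C@H:6]1[CH2:3][N:8]=[N:1][C@@H:4]1C`

`[CH2:3]=[N+:8]=[N-:1].C/[CH:4]=[CH:6]/Sc1ccccc1>>C[C@H:4]1[N:1]=[N:8][CH2:3][C@@H:6]1Sc1ccccc1`

The two reactions drawn here belong to one class: read from left to right, each is a 1,3-dipolar cycloaddition of a diazo compound to an alkene.

One change separates the two drawings: the group on C6, methyl in the methyl member and phenylthio in the phenylthio member. That group sits directly on a reacting atom: C6 is one end of the new C3-C6 bond. In the phenylthio member, a sulfur atom links C6 to a phenyl ring.

The rest of the drawings is shared. Diazomethane is one partner in each: a chain of three atoms, with the methylene carbon C3, the central N8 carrying a formal positive charge, and the terminal N1 carrying a formal negative charge. The other partner is an alkene with its double bond between C6 and C4, and C4 carries a methyl group in both members.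

Two bonds form in both reactions: C3-C6 and N1-C4. C3-N8 drops to a single bond, and C6-C4 drops to a single bond. No bond is drawn as breaking.

Each product is a five-membered ring, running C3, N8, N1, C4, C6 and back to C3, with a double bond between the two nitrogens. C3 remains a methylene in the ring. The varied group stays on C6, between C3 and C4, and the methyl group stays on C4.

Both kinds of energy are computed on one set of geometries, optimised at B3LYP-D3(BJ)/def2-SVP, with the harmonic frequencies from there; a gap is called only where it is larger than 1.0 kcal/mol; the level B3LYP-D3(BJ)/def2-SVP and the gas phase apply to every barrier here; the two barriers have the same kind of zero: the separated molecules; 298.15 K and 1 atm, ideal gas, are the conditions of the free energies; from two separated molecules a barrier in free energy also counts the free motion that is lost when the two move as one at the saddle point, which the electronic energy leaves out.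

For the methyl member the barrier in electronic energy is 15.4 kcal/mol, for the phenylthio member it is 13.3 kcal/mol; the phenylthio member's is the lower by 2.1 kcal/mol.

The barriers in free energy are 28.2 kcal/mol for the methyl member and 26.9 kcal/mol for the phenylthio member: the two lie 1.3 kcal/mol apart, and the phenylthio member has the lower barrier.

From electronic energy to free energy the methyl member's barrier moves by +12.8 kcal/mol and the phenylthio member's by +13.6 kcal/mol; the phenylthio member's barrier less the methyl member's makes a gap of -2.1 kcal/mol before the change and of -1.3 kcal/mol after, a move of 0.8 kcal/mol.

For the 124 pairs counted in this class, which 143 reactions make up, a barrier's move has a median size of 13.7 kcal/mol, a gap's move one of 0.5 kcal/mol, and eight of ten gaps move by no more than 1.0 kcal/mol; counted over the 103 pairs whose gap is called in electronic energy: the same order in free energy in 100, the other order in none, too close to call in 3; the count takes in this pair too.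

With a further pair of the class in view, the estimate of the gap in free energy is the gap in electronic energy, to within 1.0 kcal/mol in eight cases of ten; a barrier by itself moves by 13.7 kcal/mol in the median, at least twice as far as a gap (0.5 kcal/mol); how true the harmonic treatment is lies outside these numbers.

This pair's own move of the gap, 0.8 kcal/mol, lies within the 1.0 kcal/mol that covers eight cases of ten; the pair's order holds: the phenylthio member has the lower barrier in electronic energy and in free energy.

How often such an estimate holds was counted on some computed cases of the class; for further cases it may hold less often.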